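Reactant end of the path, every bond still as drawn: `C1COC([S@@+:6]([CH2-:8])[CH2:5][CH3:7])O1`. Go through it atom by atom. S6 carries the formal plus charge and three carbons: C8, C5 and a ring carbon. C8 is a methylene carbon with the formal minus charge. C5 and C7 make up the ethyl group, with C5 on sulfur and C7 as its terminal methyl, and H7 is one of the hydrogens on C7. The third group on sulfur is a five-membered ring with two oxygens, attached through the carbon between them; that ring is drawn the same on both sides.

The whole step as drawn, for reference: `C1COC([S@@+:6]([CH2-:8])[CH2:5][CH3:7])O1>>C1COC([S:6][CH3:8])O1.[CH2:5]=[CH2:7]`. The step drawn here, read from left to right, is an alpha',beta elimination of a free sulfonium ylide over five centres, the ylide carbon taking the beta hydrogen, giving an alkene and a sulfide. Reading the drawing: H7-C8 forms, H7-C7 breaks, C5-S6 breaks. One bond forms and two break. H7 passes from C7 to C8, and the sulfide `[CH3:8][S:6]C1OCCO1` keeps S6 on C8 and on the ring. C5 and C7 leave as the alkene `[CH2:5]=[CH2:7]`, and C7-C5 rises to a double bond.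

Conventions for everything below: unless something else is named, an energy here is an electronic energy at B3LYP-D3(BJ)/def2-SVP in the gas phase, and a barrier is counted from the minimum at the reactant end of the path. One more: bond orders are Wiberg bond orders in the IAO basis.

Now walk the path. Three distances to watch: H7 to C8, H7 to C7, C5 to S6. 26% into the stretch of the path in which the bonds change, the electronic energy at B3LYP-D3(BJ)/def2-SVP in the gas phase stands at 4.7 kcal/mol above the minimum at the reactant end of the path; H7-C8 is 2.20 Å long (bond order 0.07), H7-C7 is 1.12 Å long (0.89), C5-S6 is 2.04 Å long (0.66).

Where does the transition state lie? The transition state lies at 55% of the stretch of the path in which the bonds change. The saddle point comes with a barrier in electronic energy above the minimum at the reactant end of the path at B3LYP-D3(BJ)/def2-SVP in the gas phase that comes to 10.7 kcal/mol. Beside it stands a barrier in electronic energy above the minimum at the reactant end of the path at ωB97M-V/def2-TZVP//B3LYP-D3(BJ)/def2-SVP in the gas phase that comes to 19.1 kcal/mol.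

How far have the three bonds gone there, going by their bond orders? The three forming and breaking bonds have made 36% of their change in bond order at the transition state, on average: by that measure (under 40% early, over 60% late) it is early; where it lies on the way, in per cent of the stretch, is another measure. Do H7-C7 and H7-C8 change together, or one and then the other? Along the path H7-C7 and H7-C8 change together. And how do those two compare at the transition state itself? H7-C7 and H7-C8 are about equally far along at the transition state. How does C5-S6 stand against the two bonds at H7 there? C5-S6 is further along than H7-C8 at the transition state, and at the transition state, H7-C7 is less advanced than C5-S6. Where along the stretch does C5-S6 reach its midpoint, and where H7-C8? C5-S6 is half changed at 56% of the stretch of the path in which the bonds change, and H7-C8 is half changed at 61% of that stretch. The path runs in one stage.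

Back to H7, now on the C8 side, and to S6 and C5. 75% into the stretch of the path in which the bonds change, the electronic energy at B3LYP-D3(BJ)/def2-SVP in the gas phase stands at 10.8 kcal/mol below the minimum at the reactant end of the path; H7-C8 is 1.12 Å long (bond order 0.86), H7-C7 is 1.85 Å long (0.09), C5-S6 is 2.43 Å long (0.18). At 75% of that stretch the path is not yet at its end: the energy there lies 23.3 kcal/mol above the minimum at the product end of the path. The calculation gives a reaction energy in electronic energy between the minima at the two ends of the path at B3LYP-D3(BJ)/def2-SVP in the gas phase that comes to -34.1 kcal/mol.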